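In `[CH:9]#[N+:1][NH-:6].C=CCN1C(=O)[CH:4]=[CH:8]C1=O>>C=CCN1C(=O)[C@H:4]2[CH:9]=[N:1][NH:6][C@H:8]2C1=O`, C4 and C8 each carry one hydrogen and one carbonyl carbon, and C9 and N6, the two ends of the other molecule, each carry one hydrogen. The step drawn here, read from left to right, is a 1,3-dipolar cycloaddition of a nitrile imine to an alkene. The nitrile imine `[CH:9]#[N+:1][NH-:6]` is a chain of three heavy atoms with those two hydrogens as its only substituents: C9 is joined to N1 by a triple bond, N1 bears the formal positive charge and is bonded to N6, and N6 bears the formal negative charge. The alkene `C=CCN1C(=O)[CH:4]=[CH:8]C1=O` has its double bond C4-C8 inside a five-membered ring, whose other three atoms are two carbonyl carbons and a nitrogen. C4 is bonded to one carbonyl carbon and C8 to the other, and both carbonyl carbons are bonded to the ring nitrogen. That nitrogen carries an allyl group, whose terminal double bond takes no part in the bond changes as drawn. Two bonds form: C9-C4 joins the carbon end of the chain to one alkene carbon, and N6-C8 joins its nitrogen end to the other. C4-C8 drops to a single bond, and C9-N1 drops to a double bond. At the saddle point, the atoms C9, N1, N6, C8 and C4 form a ring of five. The product `C=CCN1C(=O)[C@H:4]2[CH:9]=[N:1][NH:6][C@H:8]2C1=O` has a new five-membered ring of C4, C9, N1, N6 and C8, which shares C4-C8 with the original ring, and it carries no formal charges. Geometries from B3LYP-D3(BJ)/def2-SVP; on them electronic energies in the gas phase, barriers from the complex of the two partners. At B3LYP-D3(BJ)/def2-SVP the saddle point lies 3.9 kcal/mol below the separated molecules and above the complex to which they first bind, 9.6 kcal/mol below them: the barriers here count from that complex. One caution: in a basis of this size each partner borrows the other's basis functions once the two are close, which lowers the complex and the transition state by a few kcal/mol against the separated molecules (basis-set superposition). At B3LYP-D3(BJ)/def2-SVP this step's barrier is 5.7 kcal/mol, at ωB97M-V/def2-TZVP 6.8 kcal/mol: a move by +1.1 kcal/mol. Among the 285 steps of its class computed alike the median move is +1.8 kcal/mol; between +0.5 kcal/mol and +3.1 kcal/mol lie eight of ten: this step lies inside that span. Add the class's median to a barrier at B3LYP-D3(BJ)/def2-SVP: in eight of ten or more of these steps the sum lay within 1.3 kcal/mol of the barrier at ωB97M-V/def2-TZVP; on a next step of the class allow for as much. For this step the sum is 7.5 kcal/mol and the barrier at ωB97M-V/def2-TZVP 6.8 kcal/mol: 0.7 kcal/mol apart, within the allowance; taken as it is, the barrier at B3LYP-D3(BJ)/def2-SVP misses that at ωB97M-V/def2-TZVP by 1.1 kcal/mol; this step is one of the 285 steps counted.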